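Read as drawn, `FC(F)(F)[c:4]1[n:8][n:1][n:2](Cc2ccccc2)[n:5]1>>FC(F)(F)[C:4]#[N+:5][N-:2]Cc1ccccc1.[N:8]#[N:1]` has two groups on its reacting atoms: a trifluoromethyl group on C4 and a benzyl group on N2. As drawn, from left to right, this step is a loss of dinitrogen from a 2,5-disubstituted tetrazole to a nitrile imine.

What does the reactant look like? It is a five-membered ring of one carbon and four nitrogens. Going round the ring from C4, the atoms are N8, N1, N2 and N5, and N5 is bonded back to C4. C4 therefore lies between N8 and N5, and N2 lies between N1 and N5. N5 is the ring nitrogen bonded to both substituted atoms. N2 is the one ring nitrogen with a substituent: the methylene carbon of the benzyl group, which carries an unsubstituted phenyl ring. N8, N1 and N5 bear nothing beyond their ring neighbours. The three fluorines stand on the carbon bonded to C4.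

Which bonds break? Two ring bonds break, C4-N8 and N2-N1. These are the two bonds that tie the pair N8 and N1 to the rest of the ring. No bond forms between atoms that were not already joined.

What is new in the products? The pair N8 and N1 leaves as `[N:8]#[N:1]`, with N1-N8 drawn as a triple bond. The remaining atoms make up the open chain `FC(F)(F)[C:4]#[N+:5][N-:2]Cc1ccccc1`, in which the ring is gone. C4 now bears the trifluoromethyl group and a triple bond to N5. N5 has a formal positive charge and two neighbours, C4 and N2. N2 has a formal negative charge and bears the benzyl group.

Barriers from the minimum at the reactant end of the path, in electronic energy, in the gas phase, on geometries optimised at B3LYP-D3(BJ)/def2-SVP. The barrier of this step: 44.8 kcal/mol at B3LYP-D3(BJ)/def2-SVP; 52.4 kcal/mol at ωB97M-V/def2-TZVP; the move, +7.6 kcal/mol. Over 55 steps of the class, computed alike, that change has a median of +7.6 kcal/mol; its middle eight tenths run from +7.3 kcal/mol to +7.9 kcal/mol: this step lies inside that span. For a next step of this class computed alike: add the class's median to the barrier at B3LYP-D3(BJ)/def2-SVP and allow for 0.3 kcal/mol: in eight of ten or more of these steps the sum lay that near the barrier at ωB97M-V/def2-TZVP. On this step itself 44.8 kcal/mol with the median added gives 52.4 kcal/mol, 0.0 kcal/mol from the 52.4 kcal/mol at ωB97M-V/def2-TZVP: within that allowance; with nothing added the two barriers lie 7.6 kcal/mol apart; this step is itself among the 55 steps counted.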